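How close can a forecast made from the structures alone come to this transition state?

Let us begin with what the forecaster could see: the structures, the bonds that change, the level, the medium and what was asked. It could see no number of the calculation, so it had to reason from the drawing, and you can do the same. The reaction as drawn is `C[Si](C)(C)[CH:2]=[N+:7]=[N-:9].C[C:5]#[C:3]C=O>>C[Si](C)(C)[C@H:2]1[N:7]=[N:9][C:5](C)=[C:3]1C=O`.

As drawn, from left to right, this step is a 1,3-dipolar cycloaddition of a diazo compound to an alkyne.

Let us name the molecules, because we will need those names throughout. Partner A is `C[Si](C)(C)[CH:2]=[N+:7]=[N-:9]`, which bears C2, N7 and N9, and partner B is `C[C:5]#[C:3]C=O`, which bears C3 and C5. Now read the drawing atom by atom. C2 carries a hydrogen and the trimethylsilyl group, and it is joined to N7, which is joined to the terminal N9. C3 and C5 are the two alkyne carbons; C3 carries the aldehyde group and C5 the methyl group. In the product, C2-C3 and N9-C5 are new bonds, so a ring of five atoms closes: C2, N7, N9, C5 and C3. C2-N7 drops to a single bond, and C3-C5 goes from drawn triple to drawn double.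

From there the forecaster began to reason. The forecaster reasoned that the silyl group on C2 would raise the highest occupied orbital of partner A. It reasoned that the aldehyde group on C3 would leave the alkyne short of electrons. It expected the main flow of electrons to run from C2 into the alkyne. The forecaster expected C2-C3 to be the shorter of the two forming distances at the transition state, with N9-C5 the longer one. The forecaster argued that joining C2 to the carbon next to the carbonyl would be a mismatch, because the empty orbital of the alkyne should have its largest coefficient at the other carbon. It thought that this mismatch would add to the barrier, and that the methyl group on C5 would add a little more. It thought that organising two partners would also cost free energy. It pictured a transition state that would be central, neither early nor like the product.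

Now we can turn to the calculation, and to the height of the climb. Unless something else is named, barriers are counted from the complex of the two partners and given in free energy (harmonic, 1 atm), in the gas phase, at ωB97M-V/def2-TZVP//B3LYP-D3(BJ)/def2-SVP. The optimised saddle point has a single imaginary frequency of 425i cm-1. Its energy can be taken apart into the cost of distorting each partner and the interaction between them. The 19.5 kcal/mol of electronic energy to distort partner A, the 12.2 kcal/mol of electronic energy to distort partner B and the electronic interaction energy of -23.7 kcal/mol between them add up to the barrier of 8.0 kcal/mol in electronic energy above the separated molecules at B3LYP-D3(BJ)/def2-SVP in the gas phase. Of the two costs, the electronic distortion energy of partner B at B3LYP-D3(BJ)/def2-SVP in the gas phase, 12.2 kcal/mol, is smaller than that of partner A, 19.5 kcal/mol. The step itself carries a barrier that comes to 21.4 kcal/mol above the complex of the two partners, in free energy (harmonic, 1 atm) at ωB97M-V/def2-TZVP//B3LYP-D3(BJ)/def2-SVP in the gas phase. The blind forecast of 22.0 kcal/mol for the barrier in free energy (harmonic, 1 atm) above the complex of the two partners at ωB97M-V/def2-TZVP//B3LYP-D3(BJ)/def2-SVP in the gas phase proved 0.6 kcal/mol too high, which counts as a hit. Past the saddle point, the path ends at the ring, with a reaction energy that comes to -48.6 kcal/mol between the minima at the two ends of the path, in free energy (harmonic, 1 atm) at ωB97M-V/def2-TZVP//B3LYP-D3(BJ)/def2-SVP in the gas phase.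

Next come the forming bonds, one at a time. The optimised structure places C2-C3 at 2.32 Å at the transition state. The forecast of 2.20 Å for C2-C3 proved 0.12 Å too short, which counts as a hit. The other forming bond stands with N9-C5 at 2.10 Å. The forecast of 2.55 Å for N9-C5 proved 0.45 Å too long. The forecast that C2-C3 would be the shorter of the two forming distances does not hold: it is the longer one. In the finished ring we find C2-C3 at 1.47 Å at the product end of the path and N9-C5 at 1.40 Å.

How far have the bonds come at the saddle point? Bond orders are Wiberg bond orders in the IAO basis, at B3LYP-D3(BJ)/def2-SVP. The new bonds show a C2-C3 bond order of 0.27 at the transition state and an N9-C5 bond order of 0.35. Among the bonds already present, the same structure has a C2-N7 bond order of 1.38, a C3-C5 bond order of 2.36 and an N7-N9 bond order of 2.21. The motion across the saddle point involves both new bonds: C2-C3 makes up 52% of the stretching of the two forming bonds in the imaginary mode, and N9-C5 makes up 48% of the stretching of the two forming bonds in the imaginary mode. The structure has a synchronicity of 0.94 at the transition state, and at the transition state, N9-C5 and C2-C3 are about equally far along. Along the path the bonds change in one stage. C2-C3 has covered 25% of the way to its product bond order at the transition state, and N9-C5 has covered 29% of the way to its product bond order. The two forming bonds have made 27% of their change in bond order on average. The blind forecast that the transition state would be central does not hold: this is an early transition state.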